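The ring of `c1cc(-[c:2]2nc[cH:9][n:4][n:3]2)co1` has six members, three of them nitrogen. C2 carries the furan ring and is bonded to N3 and to the unlabelled ring nitrogen. C9 carries a hydrogen and is bonded to N4, and N3 and N4 are neighbours. In `CC(C)[C:8]#[CH:1]` the isopropyl group sits on C8 and a hydrogen on C1, the two ends of the triple bond.

Written as a whole, the step is `c1cc(-[c:2]2nc[cH:9][n:4][n:3]2)co1.CC(C)[C:8]#[CH:1]>>CC(C)[c:8]1[cH:9]cn[c:2](-c2ccoc2)[cH:1]1.[N:3]#[N:4]`. C9-C8 and C2-C1 form, C9-N4 and N3-C2 break, and N3 and N4 depart as `N#N`. The new ring keeps the isopropyl group on C8 and the furan ring on C2. The step drawn here, read from left to right, is a Diels-Alder reaction of a triazine or pyridazine with an alkyne in which dinitrogen leaves in the same kinetic step. From the saddle point the path followed at this level leads down to the aromatic ring and dinitrogen and passes the bicyclic adduct's geometry without stopping at a minimum.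

The saddle point and the minima on both sides were optimised at B3LYP-D3(BJ)/def2-SVP, and every other level here is a single point on those structures. How high is the barrier at the level of the structures themselves? Energies are given in electronic energy at B3LYP-D3(BJ)/def2-SVP in the gas phase and a barrier is counted from the separated molecules, unless something else is named. The step has a barrier of 20.9 kcal/mol in electronic energy above the separated molecules at B3LYP-D3(BJ)/def2-SVP in the gas phase. Between its two sides lies a reaction energy of -96.6 kcal/mol in electronic energy between the separate, relaxed molecules of the two sides at B3LYP-D3(BJ)/def2-SVP in the gas phase.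

What does the same functional give with the other basis set, B3LYP-D3(BJ)/6-31G(d)? Here the step has a barrier of 19.6 kcal/mol in electronic energy above the separated molecules at B3LYP-D3(BJ)/6-31G(d)//B3LYP-D3(BJ)/def2-SVP in the gas phase. With B3LYP-D3(BJ)/def2-SVP as the reference, B3LYP-D3(BJ)/6-31G(d)//B3LYP-D3(BJ)/def2-SVP gives a barrier, counted from the separated molecules, that is 1.3 kcal/mol lower, in electronic energy in the gas phase. The two sides are separated by a reaction energy of -97.0 kcal/mol in electronic energy between the separate, relaxed molecules of the two sides at B3LYP-D3(BJ)/6-31G(d)//B3LYP-D3(BJ)/def2-SVP in the gas phase.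

Which barrier comes from the second functional on the basis set of the geometry, ωB97X-D/def2-SVP? The calculation gives a barrier of 23.6 kcal/mol in electronic energy above the separated molecules at ωB97X-D/def2-SVP//B3LYP-D3(BJ)/def2-SVP in the gas phase. With B3LYP-D3(BJ)/def2-SVP as the reference, ωB97X-D/def2-SVP//B3LYP-D3(BJ)/def2-SVP gives a barrier, counted from the separated molecules, that is 2.7 kcal/mol higher, in electronic energy in the gas phase. For the two sides there is a reaction energy of -99.0 kcal/mol in electronic energy between the separate, relaxed molecules of the two sides at ωB97X-D/def2-SVP//B3LYP-D3(BJ)/def2-SVP in the gas phase.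

One level is left, ωB97X-D/6-311+G(d,p), and with it the same question about this saddle point. The answer is a barrier of 24.9 kcal/mol in electronic energy above the separated molecules at ωB97X-D/6-311+G(d,p)//B3LYP-D3(BJ)/def2-SVP in the gas phase. For the two sides it yields a reaction energy of -98.3 kcal/mol in electronic energy between the separate, relaxed molecules of the two sides at ωB97X-D/6-311+G(d,p)//B3LYP-D3(BJ)/def2-SVP in the gas phase. With B3LYP-D3(BJ)/def2-SVP as the reference, ωB97X-D/6-311+G(d,p)//B3LYP-D3(BJ)/def2-SVP gives a barrier, counted from the separated molecules, that is 4.0 kcal/mol higher, in electronic energy in the gas phase.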